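Exam question: follow the step `CC(C)c1ccc[c:5](-[c:4]2[n:7][o:2][c:1](=O)[o:6]2)c1>>CC(C)c1ccc[c:5]([N:7]=[C:4]=[O:6])c1.O=[C:1]=[O:2]` from the reactant end to the product end, and state the height of its barrier, the place of its transition state and the sequence of its bond changes.

Answer. One bond forms, C5-N7, and three bonds break, C5-C4, N7-O2 and C1-O6. The reactant `CC(C)c1ccc[c:5](-[c:4]2[n:7][o:2][c:1](=O)[o:6]2)c1` is a benzene ring that bears an isopropyl group and, in the meta position, a five-membered ring. Round that five-membered ring stand C4, N7, O2, C1 and O6, and C1 carries one further oxygen as a carbonyl group. C4 is the ring atom joined to C5, and C5 belongs to the benzene ring. The isopropyl group and the other carbons of the benzene ring carry no label, and no bond of theirs is drawn as changing. So C5 moves from C4 to N7. Carbon dioxide `O=[C:1]=[O:2]` takes away C1, O2 and the carbonyl oxygen. The isocyanate `CC(C)c1ccc[c:5]([N:7]=[C:4]=[O:6])c1` keeps C5, N7, C4 and O6, and in it N7 stands between C5 and C4. There C4-O6 rises to a double bond, and O2-C1 does the same in the carbon dioxide.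

As drawn, from left to right, this step is a loss of carbon dioxide from a dioxazolone to an isocyanate (the Lossen type).

Three matters remain open: the place of the transition state on the path, the height of the barrier, and the sequence in which the bonds change. By bond order is meant the Wiberg bond order in the IAO basis, by charge the IAO charge. Energies are given in electronic energy at B3LYP-D3(BJ)/def2-SVP in the gas phase, unless something else is named, and a barrier is counted from the minimum at the reactant end of the path.

Take the two ring bonds that must break, N7-O2 and C1-O6, and the two bonds at C5: at 25% of the stretch of the path in which the bonds change the electronic energy at B3LYP-D3(BJ)/def2-SVP in the gas phase is 39.3 kcal/mol above the minimum at the reactant end of the path, with C5-N7 at 2.23 Å (bond order 0.09), C5-C4 at 1.51 Å (0.90), N7-O2 at 1.80 Å (0.55), C1-O6 at 1.93 Å (0.38).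

Where does the transition state lie? The transition state comes at 34% of the stretch of the path in which the bonds change, and judged by how far the bond changes have come, the transition state is central.

How high is the barrier there? The step has a 42.1 kcal/mol barrier in electronic energy above the minimum at the reactant end of the path at B3LYP-D3(BJ)/def2-SVP in the gas phase. Next to it stands a 45.0 kcal/mol barrier in electronic energy above the minimum at the reactant end of the path at ωB97M-V/def2-TZVP//B3LYP-D3(BJ)/def2-SVP in the gas phase.

How do the ring bonds stand against the bonds at C5 at that saddle point? At the transition state, N7-O2 is further along than C5-N7, and C1-O6 is further along than C5-C4 at the transition state.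

Which of the two bonds at C5 stands further on at that saddle point? At the transition state, C5-C4 and C5-N7 are about equally far along.

Do the bonds change together or one after the other? Along the path C5-N7 lags behind N7-O2, and along the path C5-C4 lags behind C1-O6. Along the path the bonds change in one stage. For the ring, N7-O2 reaches half of its change at 28% of the stretch of the path in which the bonds change, and C1-O6 reaches half of its change at 20% of that stretch. At C5, C5-N7 reaches half of its change at 57% of that stretch, and C5-C4 reaches half of its change at 59% of that stretch.

The bonds to read now are C5-N7 and C5-C4, the two at the atom that changes its partner: at 99% of the stretch of the path in which the bonds change the electronic energy at B3LYP-D3(BJ)/def2-SVP in the gas phase is 17.8 kcal/mol below the minimum at the reactant end of the path, with C5-N7 at 1.45 Å (bond order 0.92), C5-C4 at 2.05 Å (0.08), N7-O2 at 2.74 Å (0.00), C1-O6 at 2.56 Å (0.01). At 99% of that stretch the path is not yet at its end: the energy there lies 27.6 kcal/mol above the minimum at the product end of the path. The calculation gives a reaction energy in electronic energy between the minima at the two ends of the path at B3LYP-D3(BJ)/def2-SVP in the gas phase that comes to -45.4 kcal/mol.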